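We start with the bonds on the board. In `N#CC/[CH:3]=[S+:9]/[O-:8]` the double bond C3-S9 drops to a single bond, and in `FC(F)(F)[C:4]#[CH:5]` the triple bond C4-C5 drops to a double bond. Two new bonds form, one at C3 and one at O8, and S9 stays joined to both of those atoms. As drawn, S9 carries a formal positive charge and O8 a formal negative charge, and both charges are gone in the ring that closes. That ring has five atoms.

Now look at the other partner. C4 carries the trifluoromethyl group and C5 carries a hydrogen, and we can join these two carbons to C3 and O8 in two ways. On the substituted carbon at carbon path, C3-C4 forms and O8-C5 forms: `N#CC/[CH:3]=[S+:9]/[O-:8].FC(F)(F)[C:4]#[CH:5]>>N#CC[C@@H:3]1[S:9][O:8][CH:5]=[C:4]1C(F)(F)F`. The ring of `N#CC[C@@H:3]1[S:9][O:8][CH:5]=[C:4]1C(F)(F)F` then runs C3, S9, O8, C5, C4, with the trifluoromethyl group on the ring carbon next to C3. On the substituted carbon at oxygen path, C3-C5 forms and O8-C4 forms: `N#CC/[CH:3]=[S+:9]/[O-:8].FC(F)(F)[C:4]#[CH:5]>>N#CC[C@H:3]1[S:9][O:8][C:4](C(F)(F)F)=[CH:5]1`. The ring of `N#CC[C@@H:3]1[CH:5]=[C:4](C(F)(F)F)[O:8][S:9]1` runs C3, S9, O8, C4, C5, with the trifluoromethyl group on the ring carbon joined to O8.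

That leaves us three questions. How high is the barrier on each path? How evenly do the two new bonds grow on each? And what does the whole step come to once each ring has closed?

We fix our terms before we write any number down. The level is ωB97M-V/def2-TZVP//B3LYP-D3(BJ)/def2-SVP in the gas phase and the energies are given in electronic energy, unless something else is named; a barrier is counted from the separated molecules. The bond orders are of Wiberg's kind, in the IAO basis and the charges are IAO charges, at B3LYP-D3(BJ)/def2-SVP.

Take the substituted carbon at carbon path. C3 meets C4, O8 meets C5, and the reacting atoms form a ring of five atoms at the transition state. How do the two new bonds stand there? C3-C4 and O8-C5 are about equally far along at the transition state of the substituted carbon at carbon path. On the two carbons of the old triple bond, the calculation has -0.16 e on C4 at the transition state of the substituted carbon at carbon path and -0.06 e on C5.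

Now the substituted carbon at oxygen path, where C3 meets C5 and O8 meets C4, again through a ring of five atoms. Here the same two carbons carry -0.20 e on C5 at the transition state of the substituted carbon at oxygen path and -0.02 e on C4.

How high are the two barriers? Going from the substituted carbon at oxygen path to the substituted carbon at carbon path lowers the barrier in electronic energy above the separated molecules at ωB97M-V/def2-TZVP//B3LYP-D3(BJ)/def2-SVP in the gas phase by 2.2 kcal/mol, from 18.6 kcal/mol to 16.4 kcal/mol. With both barriers on the board, the substituted carbon at carbon path is favoured over the substituted carbon at oxygen path, of the paths computed.

What sets the two saddle points apart? We begin with what they share: the two paths are about the same in the mean share of their change in bond order that the two forming bonds have made, the charge on C3 and the charge on O8, all at the transition state. And where do they stand along their paths? The transition state is early in both paths. Now the balance between the two new bonds on each path: the synchronicity at the transition state of the substituted carbon at carbon path, 1.00, is larger than that at the transition state of the substituted carbon at oxygen path, 0.88.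

Once each ring has closed, what does the whole step come to? The reaction energy in electronic energy between the separate, relaxed molecules of the two sides at ωB97M-V/def2-TZVP//B3LYP-D3(BJ)/def2-SVP in the gas phase on the substituted carbon at carbon path, -62.8 kcal/mol, is lower than that on the substituted carbon at oxygen path, -59.4 kcal/mol.

We close with the barriers at the level that gave us the structures, where the barrier in electronic energy above the separated molecules at B3LYP-D3(BJ)/def2-SVP in the gas phase on the substituted carbon at carbon path, 5.6 kcal/mol, is lower than that on the substituted carbon at oxygen path, 8.7 kcal/mol.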